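On seeing the two structures, the forecaster thought of a cycloaddition that would close a ring in a single event. The drawn reaction is `Clc1cccc([C:6]#[N+:7][O-:8])c1.C[C:3](C)=[CH2:1]>>C[C:3]1(C)[O:8][N:7]=[C:6](c2cccc(Cl)c2)[CH2:1]1`. To fix the names, partner A is `[O-:8][N+:7]#[C:6]c1cccc(Cl)c1`, which bears C6, N7 and O8, and partner B is `[CH2:1]=[C:3](C)C`, which bears C1 and C3. Read off the drawing, C6 carries the chlorophenyl group and is joined through N7 to the terminal oxygen O8. C3 carries two methyl groups, and C1 is a methylene end. Two new bonds are needed for the ring of the product: C6-C1 forms, and O8-C3 forms. The product ring as drawn has five atoms.

The forecaster reasoned that the methylene end would be the open terminus of the alkene and that the carbon with the two methyl groups would be the encumbered one. It reasoned that the carbon end of the other molecule, bearing the aryl group, would pair with the open terminus and that the oxygen would go to the substituted carbon. The forecaster expected the carbon-carbon contact to be the shorter of the two at the saddle point, since it thought the alkene a good nucleophile and the chlorine a mild pull on the aryl group. The carbon-oxygen contact was expected to be stretched further by the two methyl groups near the approaching oxygen. For the barrier, the forecaster argued that additions of this type should be easy in themselves. It thought that the added alkyl groups would cost something in approach and that they would repay it in nucleophilicity. As to the look of the saddle point, the forecaster reasoned that two pi bonds would be traded for two sigma bonds and that the step should therefore release much energy. From this it expected long forming bonds and a ring still open at the top of the path.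

The geometry comes before any energy. In the optimised saddle point the reacting atoms form a ring of five atoms, and the path runs in one stage. On the carbon-carbon side the structure has a C6-C1 distance of 2.24 Å at the transition state, against a C6-C1 distance of 1.51 Å at the product end of the path. The blind forecast of 2.18 Å for C6-C1 at the transition state is 0.06 Å shorter than the calculated value and counts as a hit. On the carbon-oxygen side the same structure has an O8-C3 distance of 2.44 Å, and the closed ring has an O8-C3 distance of 1.47 Å at the product end of the path. For this second contact, the blind forecast of 2.45 Å for O8-C3 at the transition state is 0.01 Å longer than the calculated value and counts as a hit.

Distances alone say only part of how the bonding has changed, and a second measure needs a convention: the charges are IAO charges and the bond orders are of Wiberg's kind, in the IAO basis, at B3LYP-D3(BJ)/def2-SVP. By that measure, C6-C1 stands at 28% of its change in bond order at the transition state, and O8-C3 stands at 19% of its change in bond order. On average the two forming bonds stand at 24% of their change in bond order. Regarding the place of the saddle point on the path, the blind forecast that the transition state would be early holds: the transition state is early.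

The flow of charge between the two molecules can be followed in the same analysis. Partner B has given up 0.07 e of charge at the transition state. The frontier orbitals give the background to this, since the gap from the HOMO of partner A to the LUMO of partner B at B3LYP-D3(BJ)/def2-SVP, 7.2 eV, is larger than the gap from the HOMO of partner B to the LUMO of partner A at B3LYP-D3(BJ)/def2-SVP, 4.9 eV.

The energies remain, and their convention is stated once: the level is ωB97M-V/def2-TZVP//B3LYP-D3(BJ)/def2-SVP in the gas phase and the energies are given in electronic energy, unless something else is named; a barrier is counted from the separated molecules. Across the whole step the calculation gives a reaction energy in electronic energy between the separate, relaxed molecules of the two sides at ωB97M-V/def2-TZVP//B3LYP-D3(BJ)/def2-SVP in the gas phase that comes to -53.3 kcal/mol. The height of the saddle point depends on the functional applied to the fixed geometries: with the saddle point and the minima on both sides kept as optimised at B3LYP-D3(BJ)/def2-SVP, the barrier in electronic energy above the separated molecules in the gas phase comes to 7.7 kcal/mol at B3LYP-D3(BJ)/def2-SVP, 6.4 kcal/mol at B3LYP-D3(BJ)/6-31G(d), 13.2 kcal/mol at M06-2X/6-311+G(d,p), 8.3 kcal/mol at PBE0-D3(BJ)/def2-SVP and 12.7 kcal/mol at ωB97M-V/def2-TZVP. On the height of the step, the blind forecast of 12.0 kcal/mol for the barrier in electronic energy above the separated molecules at ωB97M-V/def2-TZVP//B3LYP-D3(BJ)/def2-SVP in the gas phase lies 0.7 kcal/mol under the calculated value and counts as a hit.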